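`[CH2:5]=[N+:9]=[N-:4].FC(F)[C:1]#[CH:7]>>FC(F)[C:1]1=[CH:7][CH2:5][N:9]=[N:4]1`

`[CH2:5]=[N+:9]=[N-:4].c1coc([C:1]#[CH:7])n1>>c1coc([C:1]2=[CH:7][CH2:5][N:9]=[N:4]2)n1`

Each of the two reactions drawn here, read from left to right, is a 1,3-dipolar cycloaddition of a diazo compound to an alkyne.

Both reactions start from the same diazo compound, diazomethane, and in both it meets a terminal alkyne. In diazomethane the carbon C5 carries two hydrogens and is double-bonded to N9, the central nitrogen, which bears the positive charge; N9 is double-bonded in turn to the end nitrogen N4, which bears the negative charge. In each alkyne C7 is the end carbon and carries a hydrogen, and C1 is the inner carbon of the triple bond. The same change is drawn for the difluoromethyl member and the oxazol-2-yl member. Two bonds form: C5-C7 and N4-C1. C5-N9 drops to a single bond, and the triple bond C7-C1 becomes a double bond. The one group that differs stands directly on C1, an atom that gains a new bond. In the difluoromethyl member it is a carbon bearing two fluorines and a hydrogen. In the oxazol-2-yl member it is an oxazole ring, joined through the ring carbon between its oxygen and its nitrogen. Each product is a ring of five atoms, running C1, C7, C5, N9, N4, with a methylene at C5 and the group still on C1, next to N4.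

Either member's barrier starts from the separated molecules; the geometries come from the gas phase for both media; the numbers compared are electronic energies at B3LYP-D3(BJ)/def2-SVP; two barriers that lie 1.0 kcal/mol or less apart count as too close to call. The difluoromethyl member's barrier stands at 9.6 kcal/mol and the oxazol-2-yl member's at 10.7 kcal/mol in the gas phase; the difluoromethyl member's is the lower by 1.1 kcal/mol. The barriers in a conductor-like polarizable continuum model of acetonitrile are 9.6 kcal/mol for the difluoromethyl member and 9.8 kcal/mol for the oxazol-2-yl member: 0.2 kcal/mol apart, and so too close to call. The barriers move by 0.0 kcal/mol for the difluoromethyl member and by -0.9 kcal/mol for the oxazol-2-yl member between the gas phase and the conductor-like model of acetonitrile; with its sign, as the oxazol-2-yl member's barrier less the difluoromethyl member's, the gap reads +1.1 kcal/mol and then +0.2 kcal/mol: a move of 0.9 kcal/mol. Across 326 counted pairs of 312 reactions in this class, a barrier's move has a median size of 1.5 kcal/mol, a gap's move one of 0.6 kcal/mol, and eight of ten gaps move by no more than 1.4 kcal/mol; of the 225 pairs whose gap is called in the gas phase, the order is kept in the conductor-like model of acetonitrile by 203, turned round by 1 and too close to call for 21; the count holds this pair too. For a further pair of this class, the gap in the gas phase carries over to the conductor-like model of acetonitrile as it is, within 1.4 kcal/mol in eight cases of ten; a barrier by itself moves by 1.5 kcal/mol in the median, at least twice as far as a gap (0.6 kcal/mol); these numbers are on the change of medium alone, not on how true the continuum model is. This pair's gap moves by 0.9 kcal/mol, within the 1.4 kcal/mol that eight of ten keep; the difluoromethyl member has the lower barrier in the gas phase; in the conductor-like model of acetonitrile the two are too close to call.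

How often such an estimate holds was counted on some computed cases of the class; for further cases it may hold less often.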